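`c1[c:7]([c:3]([cH:2]cc1)-[c:9]1[n:8]2c([OH:4])nncc2c[n:1]1)[O:6]CCC`

I start with the rings. A benzene ring carries a propoxy chain. A single bond links its C3 to C9 of a five-membered ring. That ring shares an edge with a six-membered ring, and N8 sits on the shared edge. The hydroxyl sits on the carbon of the six-membered ring bonded to N8.

`c1[c:7]([c:3]([cH:2]cc1)-[c:9]1[n:8]2c([OH:4])nncc2c[n:1]1)[O:6]CCC`

I take C3-C9 as the axis. The benzene ring spins on one side, and the fused pair stays on the other. The propoxy chain rides along. No bond forms or breaks: this is a biaryl-type turn through the plane. I need numbers, and I want them from one place. Behind both energies and geometries stands the neural network potential OrbMol v2. Now I read the neighbours of the axis. Of the four atoms beside the axis, C7 bears an ether oxygen, C2 bears a hydrogen, N8 belongs to a fused ring and N1 is bare. In the flat form C7 lines up with N1, and C2 with N8. A second flat form, C7 beside N8, was left out. A blind forecast came first, from the drawing alone.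

The forecaster saw the two sides of C9 as very unequal: N1 was small, carrying only a lone pair, while the carbon bonded to N8 held O4 out toward the benzene ring. It judged this route through the plane the easier of the pair, with H2 passing the crowded side and O6 passing the bare nitrogen. It still saw H2 forced past O4, and the wide outer angles of the five-membered ring gave only partial relief. It supposed that the hydroxyl hydrogen pointed away, leaving O4 to offer H2 some electrostatic comfort in a contact still too short. It also set O6 against N1, lone pair facing lone pair, for a further modest cost. Conjugation gained in the flat form was thought to repay only a little, while splayed bonds and bent rings were thought to soften the peak, and it settled on a moderate barrier. It pictured the start as strongly twisted, with O4 and the propoxy group both pushing the rings apart.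

Now I turn to the calculation. The potential was trained to match ωB97M-V with def2-TZVPD. How far does the axis turn? At the start the twist of one ring against the other is about 55°, at the saddle point 1°, at the end about 60°. At the transition state the torsion C7-C3-C9-N8 comes to -178°. I check the axis bond and the angle beside it. C3-C9 goes from 1.47 Å through 1.49 Å in the transition structure to 1.47 Å. At the start the angle C3-C9-N8 is 125°, at the transition state 131°, at the end 125°. What stands in the way on each edge? On the edge where C7 faces N1, the closest contact at the saddle point is O6···N1 at 2.54 Å. At the saddle point, where C2 meets N8, H2···O4 is down to 1.90 Å. The geometry is done, and I move to the energy. Barriers count from the first minimum, in gas-phase electronic energy. End minus start comes to 0.0 kcal/mol, and the two count as level. How tall is the climb? The path crosses a 15.0 kcal/mol barrier. The path began from a single starting conformer. Last, I set the forecast beside these numbers. On the barrier the forecaster named 8.0 kcal/mol, which is 7.0 kcal/mol too low. For the twist at the start the guess was 60°, about 5° too wide.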